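Here is the reaction as drawn: `C(O)[C@@H]1[C@H]([C@H]([C@@H](O1)c1ccnc(C(N)=O)c1[C:2]#[CH:7])O)O.c1(C[N:5]=[N+:6]=[N-:3])ccc(cc1)F>>[C@@H]1(O)[C@H](O)[C@@H](CO)O[C@H]1c1ccnc(C(N)=O)c1-[c:2]1[cH:7][n:5]([n:6][n:3]1)Cc1ccc(F)cc1`. Begin with the reacting atoms and their neighbours. On the substrate, C7 is the alkyne end and carries a hydrogen, and C2 is bonded to a carbon of the pyridine ring. That ring carbon is flanked on one side by a ring carbon bearing the carboxamide group and on the other by a ring carbon bearing an oxygen-containing ring. This second ring is five-membered and carries two hydroxyl groups and a hydroxymethyl group. On the fluorobenzyl azide, N5 carries the methylene group of the fluorobenzyl unit, N6 is the middle nitrogen, and N3 is the terminal nitrogen, with no substituent.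

In kind, the step is a cycloaddition of an azide to a terminal alkyne that gives the 1,4-triazole. In the product, C7-N5 and C2-N3 are new bonds, and C2, C7, N5, N6 and N3 make up the triazole ring. OrbMol v2 (a neural network potential) supplied both geometries and energies. The potential stands in for ωB97M-V with def2-TZVPD. A small network trained on related steps at the potential's target DFT level corrected both geometries and energies.

C2 has a substituted ring next to it and C7 has a hydrogen, which raises a plain question for anyone planning this coupling: are the new bonds equally long at the transition state? The transition state has lengths of 2.09 Å for C7-N5 and 2.22 Å for C2-N3 in the transition structure.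

For the next figures, GFN2-xTB provided both the charges and the Wiberg bond orders. How far have the new bonds got in that structure? The calculation yields C7-N5 with a bond order of 0.28 in the transition structure and C2-N3 with a bond order of 0.22. And what about the bonds inside the partners, one in the alkyne and one in the azide? The computed structure shows C7-C2 with a bond order of 2.51 and N6-N3 with a bond order of 2.12.

Now the cost. How high does the step stand, and where does it finish? A word on the energies first: numbers mean gas-phase electronic energy, counted from the complex of both partners. The computed step faces a 22.9 kcal/mol barrier. The calculation then gives the step a -70.2 kcal/mol reaction energy, between the minima at either end. Just one starting arrangement and conformer of the partners was followed. A hydrogen bond that is not drawn joins a hydroxyl hydrogen of the substrate to N5 at the start. Not drawn is a hydrogen bond at the end, from a hydroxyl hydrogen to N3.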